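Put yourself in the forecaster's seat, with only the two drawings in front of you. Its first thought was that the ring would have to be pulled open homolytically. The forecaster reasoned that the ring bond should stretch toward an open geometry with radical character on its two carbons, and that only then could the hydrogen cross.

Let us read the drawings ourselves. The reactant is `C[C@@:6]1(O)[CH2:2][C@H:5]1O`, a ring of three carbons. C6 carries a methyl group and a hydroxyl group, C5 carries a hydroxyl group, and C2 is the methylene carbon that holds H2. The product is `C[C@H:6](O)/[CH:2]=[CH:5]/O`. What has to happen? C6-C5 breaks, C2-H2 breaks, C6-H2 forms, and C2-C5 rises to a double bond. C5 keeps its hydroxyl group, and C6 ends up with methyl, hydroxyl and the migrated hydrogen.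

How high did the forecaster think the climb would be? It reasoned that a ring bond has to be given up, so the barrier should be high in absolute terms. The forecaster argued that the hydroxyl groups on C6 and C5 and the methyl group on C6 would stabilise the developing radical character. It thought that the hydroxyl group on C5 would also help the new double bond as the carbons flatten. The barrier was therefore expected to lie below that of an unsubstituted ring.

And the geometry? The forecaster pictured C6 and C5 pulled apart beyond a bonding distance at the saddle point. The hydrogen was expected to sit roughly midway between C2 and C6. It reasoned that the ring opening would be advanced while the hydrogen transfer would be partly done, so that on balance the transition state should be central.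

Now to the calculation, starting with geometry. At the saddle point the reacting atoms form a ring of four atoms, and there is a single imaginary frequency of 314i cm-1. Take the ring bond. The optimised reactant has C6-C5 at 1.51 Å at the reactant end of the path, and the saddle point has C6-C5 at 1.56 Å at the transition state. On this distance, the forecast of 2.25 Å for C6-C5 was 0.69 Å too long.

Where is the hydrogen? Look at the bond it is leaving: you find C2-H2 at 1.09 Å at the reactant end of the path and then C2-H2 at 1.61 Å at the transition state. The bond it is making shows C6-H2 at 1.16 Å, to be set beside C6-H2 at 1.11 Å at the product end of the path. The blind forecast of 1.35 Å for C6-H2 at the transition state was 0.19 Å too long.

Which motion carries the molecule over the top? In the computed mode, of the stretching of the three forming and breaking bonds in the imaginary mode, C2-H2 makes up 91%.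

How far has each bond come? A word on terms: by bond order is meant the Wiberg bond order in the IAO basis, by charge the IAO charge, at B3LYP-D3(BJ)/def2-SVP. The hydrogen's two bonds show a C6-H2 bond order of 0.72 at the transition state and a C2-H2 bond order of 0.20. The ring bond keeps a C6-C5 bond order of 0.85, and its neighbour shows a C2-C5 bond order of 1.11. As shares of the whole change, C6-H2 stands at 78% of its change in bond order, and C2-H2 stands at 79% of its change in bond order. For the ring bond, C6-C5 stands at 8% of its change in bond order. You can also put it as a ranking: C2-H2 is further along than C6-C5 at the transition state. The forecaster's guess that the ring opening would be ahead of the hydrogen transfer in this structure does not hold. The same structure has a synchronicity of 0.57 at the transition state. Averaging gives you the position along the path: the three forming and breaking bonds have made 55% of their change in bond order on average at the transition state. As to where that places the saddle point, the blind forecast that the transition state would be central holds: the transition state is central.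

What remains is the energy. The convention is this: what follows is electronic energy at ωB97M-V/def2-TZVP on geometries from B3LYP-D3(BJ)/def2-SVP in the gas phase wherever nothing else is named, with each barrier counted from the minimum at the reactant end of the path. Between its two ends the step has a -6.4 kcal/mol reaction energy in electronic energy between the minima at the two ends of the path at ωB97M-V/def2-TZVP//B3LYP-D3(BJ)/def2-SVP in the gas phase. How high is the pass between them? The calculation finds a 71.7 kcal/mol barrier in electronic energy above the minimum at the reactant end of the path at ωB97M-V/def2-TZVP//B3LYP-D3(BJ)/def2-SVP in the gas phase. For the height of that pass, the blind forecast of 58.0 kcal/mol for the barrier in electronic energy above the minimum at the reactant end of the path at ωB97M-V/def2-TZVP//B3LYP-D3(BJ)/def2-SVP in the gas phase was 13.7 kcal/mol too low.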